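How high is the barrier for this step, and how much does that number differ from one level of theory to another?

Start with the bonds: in `CO[C:2](=O)[C@@:3]1(C)[CH:1]=[CH:4][C:7](C(F)(F)F)=[CH:8]1>>CO[C:2](=O)[C@H:8]1[C:3](C)=[CH:1][CH:4]=[C:7]1C(F)(F)F`, C2-C8 has to be made and C2-C3 has to be broken. Now read the left side slowly. The ring has five carbon atoms: C3, C1, C4, C7 and C8. C3 holds the methyl group and the ester group, whose carbonyl carbon is C2, and C7 holds the trifluoromethyl group. On the right side the ester group stands on C8, which has kept its hydrogen, and the methyl group has stayed on C3. The double bonds of the ring have to move as well. C3-C1 rises to a double bond and C7-C4 rises to a double bond in the same step, while C8-C7 drops to a single bond and C4-C1 drops to a single bond. The step drawn here, read from left to right, is a [1,5]-sigmatropic shift of an acyl group around a cyclopentadiene ring.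

The structures tell us which bonds change, yet they carry no energy, and for that we turn to a calculation. The saddle point between these two structures and the minima on both sides were optimised at B3LYP-D3(BJ)/def2-SVP in the gas phase. Every other level named below is a single point on those geometries. Three questions are open. What does going from the geometry's own level to each other level do to the barrier? How high is the barrier at each level? And what energy lies between reactant and product at each of them? For all that follows, the level is B3LYP-D3(BJ)/def2-SVP in the gas phase, the energies are given in electronic energy and a barrier is counted from the reactant at its lowest located minimum, unless something else is named.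

Take the shifts level by level, one functional after another. Set against B3LYP-D3(BJ)/def2-SVP, M06-2X/6-31G(d)//B3LYP-D3(BJ)/def2-SVP moves the barrier, counted from the reactant at its lowest located minimum, by 0.8 kcal/mol: the two values count as about the same; both barriers are in electronic energy in the gas phase. Now to a second functional, on a basis set of its own. Set against B3LYP-D3(BJ)/def2-SVP, PBE0-D3(BJ)/def2-TZVP//B3LYP-D3(BJ)/def2-SVP moves the barrier, counted from the reactant at its lowest located minimum, by 0.5 kcal/mol: the two values count as about the same; both barriers are in electronic energy in the gas phase. The last two levels share one functional and differ in basis set. Begin with the first member of that pair: set against B3LYP-D3(BJ)/def2-SVP, ωB97X-D/6-311+G(d,p)//B3LYP-D3(BJ)/def2-SVP raises the barrier, counted from the reactant at its lowest located minimum, by 2.6 kcal/mol; both barriers are in electronic energy in the gas phase. With the other basis set of the pair, set against B3LYP-D3(BJ)/def2-SVP, ωB97X-D/def2-TZVP//B3LYP-D3(BJ)/def2-SVP raises the barrier, counted from the reactant at its lowest located minimum, by 2.6 kcal/mol; both barriers are in electronic energy in the gas phase.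

Now for the barriers themselves, in the same order of levels, with the geometry's own level at the head. On the geometries optimised at B3LYP-D3(BJ)/def2-SVP, the saddle point's and those of the minima on both sides, the barrier in electronic energy above the reactant at its lowest located minimum in the gas phase comes to 26.9 kcal/mol at B3LYP-D3(BJ)/def2-SVP, 27.7 kcal/mol at M06-2X/6-31G(d), 26.4 kcal/mol at PBE0-D3(BJ)/def2-TZVP, 29.5 kcal/mol at ωB97X-D/6-311+G(d,p) and 29.5 kcal/mol at ωB97X-D/def2-TZVP.

That leaves the energy between the two ends of the step, taken in the same order. The calculation arrives at a reaction energy of -6.1 kcal/mol at B3LYP-D3(BJ)/def2-SVP in the gas phase, in electronic energy, between the reactant and the product, each at its lowest located minimum. Beside it stands a reaction energy of -4.8 kcal/mol at M06-2X/6-31G(d)//B3LYP-D3(BJ)/def2-SVP in the gas phase, in electronic energy, between the reactant and the product, each at its lowest located minimum. The third value is a reaction energy of -4.6 kcal/mol at PBE0-D3(BJ)/def2-TZVP//B3LYP-D3(BJ)/def2-SVP in the gas phase, in electronic energy, between the reactant and the product, each at its lowest located minimum. The pair that shares a functional closes the row, with a reaction energy of -4.1 kcal/mol at ωB97X-D/6-311+G(d,p)//B3LYP-D3(BJ)/def2-SVP in the gas phase, in electronic energy, between the reactant and the product, each at its lowest located minimum and a reaction energy of -4.1 kcal/mol at ωB97X-D/def2-TZVP//B3LYP-D3(BJ)/def2-SVP in the gas phase, in electronic energy, between the reactant and the product, each at its lowest located minimum.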